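`CN(C)C(=O)C[C@:2]1([N:7](C)C)[N:4]=[N:6]1`

The ring carbon C2 carries a dimethylamino group through N7, and a methylene group that leads on to a dimethylamide group. The methylene carbon thus separates C2 from the carbonyl carbon of the amide. The step as drawn is `CN(C)C(=O)C[C@:2]1([N:7](C)C)[N:4]=[N:6]1>>CN(C)C(=O)C[C:2][N:7](C)C.[N:4]#[N:6]`. The step drawn here, read from left to right, is a loss of dinitrogen from a diazirine to a carbene. The reactant holds a three-membered ring of one carbon and two nitrogens, with a double bond between the nitrogens. C2 is that carbon, and N4 and N6 are the two nitrogens, each bonded to C2 and to the other and carrying no substituent. Every atom on both sides is drawn without a formal charge. Two bonds break in this step, C2-N4 and C2-N6, and the ring opens. N4-N6 rises to a triple bond, and this pair of atoms leaves as a separate molecule of dinitrogen. C2 now bears two bonds, to N7 and to the methylene carbon, and is the carbene centre of the product. Electronic energies in the gas phase, barriers from the reactant at its lowest located minimum; both levels on geometries from B3LYP-D3(BJ)/def2-SVP. Between B3LYP-D3(BJ)/def2-SVP and ωB97M-V/def2-TZVP this step's barrier moves by +2.6 kcal/mol: from 16.3 kcal/mol to 18.9 kcal/mol. Eight of ten of the 57 steps of its class computed alike show a move between -0.2 kcal/mol and +2.7 kcal/mol, with a median of +1.5 kcal/mol: this step lies inside that span. Here the allowance outweighs the class's median move, +1.5 kcal/mol; for a next step of this class computed alike, add the class's median to its barrier at B3LYP-D3(BJ)/def2-SVP and allow 1.7 kcal/mol either way for the barrier at ωB97M-V/def2-TZVP: it held in eight of ten or more of these steps. For this step the sum of 16.3 kcal/mol and the median is 17.8 kcal/mol; the barrier at ωB97M-V/def2-TZVP is 18.9 kcal/mol, 1.1 kcal/mol away, within the allowance; without the median the distance is 2.6 kcal/mol. This step belongs to the 57 steps counted.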